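Start with what is drawn. The reactant `C=[N:5][CH:6](N)[CH2:3][CH:1]=C` has a central carbon, C6, that carries three things: an amino group, the nitrogen N5 of a methylene imine, and the methylene carbon C3. C3 in turn is joined to C1, the inner carbon of a terminal vinyl group. The products are the enamine `N[CH:6]=[CH2:3]` and the azadiene `C=[N:5][CH:1]=C`. To get there, C1-N5 forms, C3-C1 breaks, C6-N5 breaks, and C6-C3 rises to a double bond. The four reacting atoms C1, C3, C6 and N5 form a ring of four atoms at the transition state. The vinyl group moves from carbon to nitrogen, and both terminal methylene groups are drawn with their double bonds on either side of the arrow.

What would one expect from these structures alone? The forecaster reasoned that a thermal shift through so small a cyclic array should be electronically unfavourable. It reasoned also that two single bonds would be given up for one new single bond and one new pi bond, so it expected a costly climb. The forecaster pictured the lone pair of the amino group pushing into C6 as C6-N5 stretches, which should leave N5 as a good nucleophile toward C1. The forecaster concluded that C1-N5 would begin to form while C3-C1 was still intact, and that the cleavage of C3-C1 would come afterwards. The forecaster argued that bond making at C1 preceding bond breaking there should give a product-like, late transition state. It expected a path in two stages through one saddle: in its view C6-N5 would loosen and C1-N5 close, and then C3-C1 would snap and the fragments would part.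

Now the calculation, and two conventions to begin with. For the energies, the level is B3LYP-D3(BJ)/def2-SVP in the gas phase and the energies are given in electronic energy, unless something else is named; a barrier is counted from the minimum at the reactant end of the path. For the bonds, the bond orders are of Wiberg's kind, in the IAO basis and the charges are IAO charges.

Follow the path from the reactant end and watch the vinyl carbon C1, which sits between its old partner C3 and its new partner N5. In the optimised path, at 26% of the stretch of the path in which the bonds change the electronic energy at B3LYP-D3(BJ)/def2-SVP in the gas phase is 58.5 kcal/mol above the minimum at the reactant end of the path, with C1-N5 at 1.67 Å (bond order 0.58), C3-C1 at 1.63 Å (0.88), C6-N5 at 1.49 Å (0.90).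

How do the two bonds at C1 take their turns? The blind forecast that C1-N5 would change before C3-C1 along the path holds: along the path C1-N5 changes before C3-C1. The third bond, the one from C6 to the imine nitrogen, has its own place in the sequence: along the path C3-C1 changes before C6-N5. The forecaster's expectation that C6-N5 would loosen ahead of C3-C1 therefore does not hold.

Where does the top of the hill lie? The calculation finds that the transition state comes at 46% of the stretch of the path in which the bonds change. On the character of that saddle, the blind forecast that the transition state would be late does not hold: judged by how far the bond changes have come, the transition state is central.

The height of the saddle is what decides whether this fragmentation is worth thinking about. The path shows a barrier in electronic energy above the minimum at the reactant end of the path at B3LYP-D3(BJ)/def2-SVP in the gas phase that comes to 67.8 kcal/mol. A single-point energy on the same geometries gives a barrier in electronic energy above the minimum at the reactant end of the path at ωB97M-V/def2-TZVP//B3LYP-D3(BJ)/def2-SVP in the gas phase that comes to 73.1 kcal/mol. Against the first of these two, the blind forecast of 52.0 kcal/mol for the barrier in electronic energy above the minimum at the reactant end of the path at B3LYP-D3(BJ)/def2-SVP in the gas phase was 15.8 kcal/mol too low.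

Beyond the saddle the thing to look at is C6-N5, the link that still ties the two product fragments to each other. Near the product end, at 99% of the stretch of the path in which the bonds change the electronic energy at B3LYP-D3(BJ)/def2-SVP in the gas phase is 38.1 kcal/mol above the minimum at the reactant end of the path, with C1-N5 at 1.40 Å (bond order 1.08), C3-C1 at 2.72 Å (0.02), C6-N5 at 2.18 Å (0.11).

That leaves the overall profile of the path. The blind forecast that the path would run in two stages does not hold: the path has a single stage.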